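This discussion opens at the reactant end of the path, with a four-membered ring built from one sulfur atom and three carbon atoms. The step under review is drawn as `C[C@H:1]1[S:9][CH:7]=[C:4]1OC(F)(F)F>>C/[CH:1]=[C:4](\OC(F)(F)F)[CH:7]=[S:9]`. As drawn, from left to right, this step is a four-electron ring opening of a 2H-thiete. In the ring, C1 carries the methyl group and a hydrogen, and it is bonded to S9 and to C4. S9 is bonded in turn to C7, which bears a hydrogen, and C7 and C4 share the ring's one double bond. C4 also carries the trifluoromethoxy group, which stays attached through the step as drawn.

Set the two sides of the drawing against each other and the ring is gone from the right-hand side. S9-C1 breaks, and it is the one bond in the drawing that is lost outright. On the right, S9-C7 rises to a double bond, C4-C1 rises to a double bond and C7-C4 drops to a single bond. The four atoms remain linked as a chain, in the order C1, C4, C7, S9. Three matters remain open from the drawing alone: the height of the barrier, the place of the transition state on the path, and the place at which S9-C1 reaches the midpoint of its change.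

For all that comes next, the level is B3LYP-D3(BJ)/def2-SVP in the gas phase, the energies are given in electronic energy and a barrier is counted from the minimum at the reactant end of the path, unless something else is named. On the bonds, charges are IAO charges and bond orders are Wiberg bond orders in the IAO basis.

Attention goes to S9 and C1. 3% of the way along the stretch of the path in which the bonds change, the electronic energy at B3LYP-D3(BJ)/def2-SVP in the gas phase lies 8.7 kcal/mol above the minimum at the reactant end of the path; S9-C1 measures 2.05 Å (bond order 0.90). Where does the transition state lie on this stretch? 53% of the stretch of the path in which the bonds change lies before the transition state. How high does the path stand at that saddle point? The calculation gives a barrier of 21.0 kcal/mol at B3LYP-D3(BJ)/def2-SVP in the gas phase, in electronic energy, above the minimum at the reactant end of the path. Beside it stands a barrier of 27.4 kcal/mol at ωB97M-V/def2-TZVP//B3LYP-D3(BJ)/def2-SVP in the gas phase, in electronic energy, above the minimum at the reactant end of the path. How far has the bond change come at the transition state? Judged by how far the bond change has come at the transition state, 47% (under 40% early, over 60% late), the transition state is central; the per cent of the stretch says where it lies on the way, which is another measure. At which place on the stretch does S9-C1 reach the midpoint of its change? S9-C1 reaches half of its change at 55% of the stretch of the path in which the bonds change. The path runs in one stage.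

The same two atoms, S9 and C1, are the ones to look at once more. 97% of the way along the stretch of the path in which the bonds change, the electronic energy at B3LYP-D3(BJ)/def2-SVP in the gas phase lies 9.9 kcal/mol above the minimum at the reactant end of the path; S9-C1 measures 2.82 Å (bond order 0.19). From the point at 97% of that stretch the energy has 18.4 kcal/mol yet to fall to the minimum at the product end of the path. The calculation gives a -8.5 kcal/mol reaction energy at B3LYP-D3(BJ)/def2-SVP in the gas phase, in electronic energy, between the minima at the two ends of the path.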